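In the cyclobutanone `O=[C:9]1[CH2:8][C@H:4](C2CCC2)[CH2:5]1` the carbonyl oxygen sits on C9, and the cyclobutyl group sits on C4, the ring carbon across from C9; C4 also bears one hydrogen. Between these two atoms stand the methylene carbons C8 and C5, each bearing two hydrogens. The reaction is drawn as `O=[C:9]1[CH2:8][C@H:4](C2CCC2)[CH2:5]1>>O=[C:9]=[CH2:8].C1CC([CH:4]=[CH2:5])C1`. As drawn, from left to right, this step is a [2+2] cycloreversion of a cyclobutanone to a ketene and an alkene. Two ring bonds break, C8-C4 and C5-C9, and these lie across from each other in the ring. C8-C9 rises to a double bond, and in the ketene `[CH2:8]=[C:9]=O` C9 now carries two double bonds, one to oxygen and one to C8. C4-C5 rises to a double bond, giving the alkene `[CH2:5]=[CH:4]C1CCC1`, in which C4 bears the cyclobutyl group and one hydrogen, and C5 is a methylene end. Geometries from B3LYP-D3(BJ)/def2-SVP; on them electronic energies in the gas phase, barriers from the reactant at its lowest located minimum. Between B3LYP-D3(BJ)/def2-SVP and B3LYP-D3(BJ)/def2-TZVP this step's barrier moves by -3.7 kcal/mol: from 46.0 kcal/mol to 42.3 kcal/mol. The class's own record, 44 steps computed alike: a median move of -3.5 kcal/mol, eight of ten from -4.3 kcal/mol to -3.1 kcal/mol: this step lies inside that span. The barrier at B3LYP-D3(BJ)/def2-TZVP of a next step computed alike is estimated by its barrier at B3LYP-D3(BJ)/def2-SVP with the class's median added, give or take 0.8 kcal/mol: it held in eight of ten or more of these steps. With nothing added this step's barriers at B3LYP-D3(BJ)/def2-SVP and at B3LYP-D3(BJ)/def2-TZVP lie 3.7 kcal/mol apart; the class's median added gives a sum of 42.5 kcal/mol, 0.2 kcal/mol away: within the allowance. This step is one of the 44 steps counted.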